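Every bond stays in place through this step, and the start and the end are drawn alike: `c1c[cH:9][c:2]([c:1]([Br:4])c1)-[c:8]1[n:6]nc(-c2ccccc2)[n:5]1-[c:3]1ccccc1`

Behind the energies and coordinates stands the neural network potential OrbMol v2. The triazole ring holds a bromophenyl ring on C8, and the bond C2-C8 joining them is the moving part. The motion is a biaryl-type turn through the plane. Around C2-C8, C1 bears a bromine, C9 bears a hydrogen, N5 bears an aryl ring and N6 is bare. In the flat form C1 lines up with N6, and C9 with N5.

The forecaster, working from the drawing alone, pictured the phenyl on N5 standing steeply out of the triazole plane and the bromophenyl ring turned hard as well, since the bromine at C1 and that phenyl left no room for the rings to lie flat. A face-to-face contact between the bromophenyl ring and the phenyl on N5 seemed likely to give some attraction at the start. The forecaster judged this passage the easier of the two, with the bromine going past the small bare nitrogen rather than the phenyl. Even so, the bromine was thought to be pressed against the lone pair of N6 inside contact distance, with the wide outer angles of the ring giving only partial relief. H9 on C9 was pictured driven into C3 and the face of the phenyl on N5, which had to stay steep and perhaps turn further. The stacking contact was taken to be lost, with regained conjugation and splayed bond angles paying back only a little. The forecaster settled on a moderate barrier, above that of a simple ortho-halobiaryl on such a ring, yet far from locked.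

The calculation then followed the turn from start to end, and three points carry the story. The potential imitates ωB97M-V/def2-TZVPD. At the saddle point the angle between the two ring planes comes to 4°; it is about 70° before the turn and about 85° after the turn. The guess of 62° for the twist at the start was about 8° too narrow. At the saddle point the torsion angle C1-C2-C8-N5 comes to -175°. Where C1 passes N6, the nearest approach is Br4···N6 at 2.97 Å. Where C9 passes N5, H9···C3 closes to 2.27 Å at the transition state. C2-C8 is 1.48 Å at all three points. The angle C1-C2-C8 goes from 123° before the turn to 123° in the transition state and to 122° after the turn.

Barriers count from the starting minimum, in gas-phase electronic energy. The turn meets a barrier of 9.7 kcal/mol. The path started from one initial conformer. The guess for the barrier, 8.0 kcal/mol, ended up 1.7 kcal/mol too low. End minus start comes to 0.6 kcal/mol, and the two count as level. Only this passage was computed, not the one that brings C1 past N5.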